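Start with what sits on the reacting atoms, in the reaction as drawn: `c1c(=O)n(-c2nc(C)c(s2)C(=O)NCCC2CC2)c[c:8]c1OC[CH:5]=[CH2:1]>>c1(c(sc(-n2c(cc3OC[C@@H:5]([CH2:1])[c:8]3c2)=O)n1)C(NCCC1CC1)=O)C`. What do you see at C8? It is a ring carbon with no hydrogen, and its ring neighbour bears the oxygen of the allyloxy group. C5 is the inner alkene carbon, joined to the methylene on that oxygen, and C1 is the terminal methylene. Which bonds change? C5-C8 forms, and C1-C5 drops to a single bond. In kind, the step is a five-membered ring closure by an aryl radical onto an allyl group.

What would you make of that from the structures alone? The forecaster reasoned that the radical at C8 would be very reactive. A strong new sigma bond gained at the cost of the alkene pi bond should release much energy. The forecaster expected some cost for the allyl arm turning to meet the radical orbital. It judged the radical somewhat electrophilic, which should suit attack on an unactivated alkene. An early transition state would follow from that energy release, and the forming C5-C8 bond should remain long.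

So take the forming bond first. The computation gives a C5-C8 length of 2.38 Å in the transition state. The guess of 2.30 Å for C5-C8 was 0.08 Å too short. And the other bond? For the three structures you find C1-C5 at 1.32 Å in the path's first minimum, C1-C5 at 1.34 Å at the transition state and C1-C5 at 1.48 Å at the end of the path. In the product you also see C5-C8 at 1.51 Å at the path's end.

Now the energy. The measure is gas-phase electronic energy, from the reactant-side minimum. Behind both energies and geometries stands OrbMol v2, a neural network potential. How high is the climb? The computation yields a barrier of 1.6 kcal/mol. The blind forecast of 5.5 kcal/mol for the barrier was 3.9 kcal/mol too high. And the overall balance of the step? Next comes a reaction energy of -37.7 kcal/mol from start to end of the path. The path began from one starting conformer. The potential imitates ωB97M-V with def2-TZVPD.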